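Let us start with what is drawn. The reactant `Fc1c(F)c(F)c([C:9]2=[CH:4][CH:7]=[CH:1]C[CH2:8]2)c(F)c1F` is a six-membered carbocycle that holds a conjugated diene, and C9 carries the pentafluorophenyl group. Next to C9 on one side is C4, which continues through C7 to C1; on the other side is C8, a saturated carbon that holds H8. In the product `Fc1c(F)c(F)c([C:9]2=[CH:8]C[CH2:1][CH:7]=[CH:4]2)c(F)c1F` the same hydrogen sits on C1.

So we can list the bookkeeping. H8-C8 breaks and H8-C1 forms. C8-C9 rises to a double bond, C9-C4 drops to a single bond, C4-C7 rises to a double bond, and C7-C1 drops to a single bond. The aryl group stays on C9 throughout, at one end of the diene in the reactant and at an inner position of the diene in the product.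

How high is the saddle point for this hydrogen shift, and how far does the answer depend on what we choose to call the barrier? We need a convention to begin with: barriers are counted from the reactant at its lowest located minimum; unless something else is named they are given in electronic energy, in the gas phase, at ωB97M-V/def2-TZVP//B3LYP-D3(BJ)/def2-SVP. On that footing the calculation gives a 45.2 kcal/mol barrier in electronic energy above the reactant at its lowest located minimum at ωB97M-V/def2-TZVP//B3LYP-D3(BJ)/def2-SVP in the gas phase.

Now we walk through the kinds of energy. With the vibrational ground state included we get a 41.7 kcal/mol barrier in electronic energy with zero-point energy above the reactant at its lowest located minimum at ωB97M-V/def2-TZVP//B3LYP-D3(BJ)/def2-SVP in the gas phase. The enthalpy of activation is the difference in enthalpy between the saddle point and the reactant, thermal terms included. For our shift it appears as a 41.4 kcal/mol barrier in enthalpy above the reactant at its lowest located minimum at ωB97M-V/def2-TZVP//B3LYP-D3(BJ)/def2-SVP in the gas phase. The next rung on the board is a 42.0 kcal/mol barrier in free energy (harmonic, 1 atm) above the reactant at its lowest located minimum at ωB97M-V/def2-TZVP//B3LYP-D3(BJ)/def2-SVP in the gas phase. What does the treatment of the low modes do here? With it we write down a 42.0 kcal/mol barrier in free energy (low modes after Grimme, 1 atm) above the reactant at its lowest located minimum at ωB97M-V/def2-TZVP//B3LYP-D3(BJ)/def2-SVP in the gas phase. And with the other standard state, we have a 42.0 kcal/mol barrier in free energy (harmonic, 1 M) above the reactant at its lowest located minimum at ωB97M-V/def2-TZVP//B3LYP-D3(BJ)/def2-SVP in the gas phase.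

Then we keep the geometries and change the level: the barrier in electronic energy above the reactant at its lowest located minimum in the gas phase, always with the saddle point and the minima on both sides as optimised at B3LYP-D3(BJ)/def2-SVP, comes to 44.3 kcal/mol at B3LYP-D3(BJ)/def2-SVP, 45.0 kcal/mol at B3LYP-D3(BJ)/def2-TZVP, 42.5 kcal/mol at PBE0-D3(BJ)/def2-TZVP, 45.5 kcal/mol at ωB97X-D/def2-SVP and 45.2 kcal/mol at ωB97M-V/def2-TZVP. Taken one at a time against the geometry's own level, going from B3LYP-D3(BJ)/def2-SVP to B3LYP-D3(BJ)/def2-TZVP//B3LYP-D3(BJ)/def2-SVP, in electronic energy in the gas phase, moves the barrier, counted from the reactant at its lowest located minimum, by 0.6 kcal/mol, which counts as about the same. Next, going from B3LYP-D3(BJ)/def2-SVP to PBE0-D3(BJ)/def2-TZVP//B3LYP-D3(BJ)/def2-SVP, in electronic energy in the gas phase, lowers the barrier, counted from the reactant at its lowest located minimum, by 1.8 kcal/mol. Finally, going from B3LYP-D3(BJ)/def2-SVP to ωB97X-D/def2-SVP//B3LYP-D3(BJ)/def2-SVP, in electronic energy in the gas phase, raises the barrier, counted from the reactant at its lowest located minimum, by 1.2 kcal/mol.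

That leaves the medium. What does a continuum around the molecule do to the climb? For the first one, going from the gas phase to a conductor-like polarizable continuum model of toluene at B3LYP-D3(BJ)/def2-SVP, in electronic energy, moves the barrier, counted from the reactant at its lowest located minimum, by 0.1 kcal/mol, which counts as about the same. For the second, going from the gas phase to a conductor-like polarizable continuum model of acetonitrile at B3LYP-D3(BJ)/def2-SVP, in electronic energy, moves the barrier, counted from the reactant at its lowest located minimum, by 0.1 kcal/mol, which counts as about the same.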